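What could a forecaster see here, and what could it not? It saw the structures and was told which bonds change: `N(c1noc(c1)C(C)(C)C)C([C@H]1[N:4](CC2CC2)CCCC1)=O.CNC(=O)[CH2:3][Cl:5]>>CNC(=O)[CH2:3][N@+:4]1(CC2CC2)CCCC[C@H]1C(=O)Nc1cc(C(C)(C)C)on1.[Cl-:5]`. It saw no number of the calculation.

The step is a displacement of halide from an alkyl halide by a tertiary amine.

The drawing itself settles a few things. N4 bears a cyclopropylmethyl group, C3 sits between Cl5 and the amide carbonyl, N4-C3 forms and C3-Cl5 breaks. The drawing gives no energy and no distance. What has to be known is how high the barrier stands and how long N4-C3 and C3-Cl5 are at the saddle point.

The forecaster pictured N4 attacking C3 from the back side. It reasoned that neutral partners giving separated charges should pay a price for that separation. It thought the carbonyl next to C3 should lower the barrier, and it thought a tertiary amine should be a strong nucleophile. The forecaster expected the amide hydrogens to ease the departure of chloride, with the one on the amide near N4 best placed for this. The groups around N4 should push the other way, the forecaster argued. It also expected a cost from reorganizing the contacts that bind the two partners. The forecaster concluded that these effects should balance out at one figure for the barrier. It expected a strongly stretched C3-Cl5 bond, and it reasoned that the groups on N4 should keep N4-C3 fairly long.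

How high does the barrier lie, then? A neural network potential named OrbMol v2 gave geometries and energies. Numbers mean gas-phase electronic energy, counted from the complex of both partners, where nothing else is named. The calculation arrives at a barrier of 33.2 kcal/mol. The blind forecast of 24.0 kcal/mol for the barrier came out 9.2 kcal/mol too low. One starting conformer stands behind the barrier.

What does the transition state look like? GFN2-xTB gave charges and Wiberg bond orders. How straight is the line through the three reacting atoms? The computed structure has N4-C3-Cl5 at 167° at the transition state. How much bonding do the two changing bonds carry there? The saddle point holds an N4-C3 bond order of 0.39 in the transition structure beside a C3-Cl5 bond order of 0.46.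

That leaves the distances, each of which needs its reference picture. For the bond that breaks, the reactant shows C3-Cl5 measuring 1.79 Å in the path's first minimum, and the computed saddle point shows a C3-Cl5 distance of 2.36 Å at the saddle point. The guess of 2.32 Å for C3-Cl5 proved 0.04 Å too short.

And the bond that forms? The product has N4-C3 of length 1.51 Å in the path's last minimum, and the saddle point has N4-C3 of length 2.01 Å at the transition state. The guess of 2.03 Å for N4-C3 lay 0.02 Å too long. The potential was fitted to ωB97M-V in def2-TZVPD.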